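On seeing the structures, the forecaster thought of a four-centre exchange of bonds with nothing to mediate it, and it reasoned that such an exchange should be costly. The electrons would have to be moved around a nearly rectangular array, and neither hydrogen was expected to have a good partial bond at any moment. Against that, the forecaster argued that the small ring would give up stored energy as its carbon-nitrogen bond lengthens. It reasoned further that the ring carbon with its exocyclic imine should have weakened ring bonds. The acetyl group on the nitrogen was expected to stiffen the step slightly. The forecaster concluded that the barrier should lie below that of an unassisted addition to an ordinary bond, yet that it should remain high. For the saddle point, the forecaster pictured both new bonds still long, and it expected the transfer of hydrogen to carbon to trail the transfer to nitrogen. The forecaster judged that one influence would pull the saddle point toward the reactants while another would push it back, and it guessed a central position.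

What has to be known before any of this can be tested? To begin with, who is who: partner A is `[H][H]`, which bears Ha and Hb, and partner B is `[H]/N=[C:7]1/C[N:9]1C(C)=O`, which bears C7 and N9. The whole step is `[H]/N=[C:7]1/C[N:9]1C(C)=O.[H][H]>>[H]/N=[CH:7]/C[NH:9]C(C)=O`. As drawn, the ring of three atoms holds C7, N9 and a methylene carbon. N9 bears the acetyl group and C7 the imine nitrogen. C7-Ha forms and N9-Hb forms, while Hb-Ha breaks and N9-C7 breaks. At the saddle point the reacting atoms make a ring of four atoms.

Where do the hydrogens stand at that point? For the carbon end, the optimised structure has C7-Ha measuring 2.09 Å at the transition state, against C7-Ha measuring 1.11 Å at the product end of the path. The blind forecast of 1.55 Å for C7-Ha at the transition state is 0.54 Å shorter than the calculated value. And the nitrogen end? There the geometry shows N9-Hb measuring 1.78 Å, to be set beside N9-Hb measuring 1.01 Å at the product end of the path. On this second distance, the blind forecast of 1.40 Å for N9-Hb at the transition state is 0.38 Å shorter than the calculated value.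

What of the two bonds that must go? Dihydrogen enters with Hb-Ha measuring 0.76 Å at the reactant end of the path and reaches the saddle point with Hb-Ha measuring 0.82 Å at the transition state. The ring bond begins with N9-C7 measuring 1.37 Å at the reactant end of the path and arrives with N9-C7 measuring 2.41 Å at the transition state.

Lengths are one measure; how is the change in bonding itself counted? A convention is needed: the charges are IAO charges and the bond orders are of Wiberg's kind, in the IAO basis, at B3LYP-D3(BJ)/def2-SVP. By that count, N9-C7 has covered 79% of the way to its product bond order at the transition state, whereas Hb-Ha has covered 21% of the way to its product bond order. For the new bonds, C7-Ha has covered 11% of the way to its product bond order, and N9-Hb has covered 16% of the way to its product bond order. Over the set, the four forming and breaking bonds have made 32% of their change in bond order on average. As to the course of the path, the path runs in two stages through a single transition state, with no minimum between them. Now the place of the saddle point on that path: the blind forecast that the transition state would be central does not hold: this is an early transition state.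

Which molecule pays for reaching this geometry? An energy is now needed, and its terms must be fixed: what follows is electronic energy at ωB97M-V/def2-TZVP on geometries from B3LYP-D3(BJ)/def2-SVP in the gas phase wherever nothing else is named, with each barrier counted from the separated molecules. In the calculation, the electronic distortion energy of partner A at B3LYP-D3(BJ)/def2-SVP in the gas phase, 1.3 kcal/mol, is smaller than that of partner B, 48.7 kcal/mol. Set against this cost is an electronic interaction energy of -7.0 kcal/mol between the two distorted partners at the transition state at B3LYP-D3(BJ)/def2-SVP in the gas phase.

How high, then, is the climb, and how does it depend on the method? The geometry level itself yields a 43.1 kcal/mol barrier in electronic energy above the separated molecules at B3LYP-D3(BJ)/def2-SVP in the gas phase. A second functional returns a 48.9 kcal/mol barrier in electronic energy above the separated molecules at M06-2X/def2-TZVP//B3LYP-D3(BJ)/def2-SVP in the gas phase. The reference method arrives at a 46.9 kcal/mol barrier in electronic energy above the separated molecules at ωB97M-V/def2-TZVP//B3LYP-D3(BJ)/def2-SVP in the gas phase. The blind forecast of 57.0 kcal/mol for the barrier in electronic energy above the separated molecules at ωB97M-V/def2-TZVP//B3LYP-D3(BJ)/def2-SVP in the gas phase lies 10.1 kcal/mol over the calculated value.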